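In `C[n:9]1[n:7][n:2][c:6](-c2ccc(F)o2)[n:8]1>>C[N-:9][N+:8]#[C:6]c1ccc(F)o1.[N:7]#[N:2]`, a methyl group sits on N9 of the reactant and a furan ring sits on C6. The furan ring, of one oxygen and four carbons, is joined to C6 through one of the two carbons next to its oxygen, and the other such carbon bears a fluorine atom. The reactant's central ring has five atoms, four nitrogens and one carbon, and runs from N9 through N7, N2, C6 and N8 back to N9. N8 stands next to both substituted ring atoms, and it carries no group of its own; N7 and N2, the adjacent pair on the other side of the ring, carry none either. Two ring bonds are lost in this step: C6-N2 breaks and N9-N7 breaks. The ring opens at these two places, and N7 and N2 leave as a molecule of dinitrogen, joined to each other by a triple bond. The other product is an open chain in which C6 has a triple bond to N8, N8 bears a formal positive charge and N9 bears a formal negative charge.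

For this reaction's class there is a card (a summary in numbers, counted over reactions of one class), made from 48 reactions that we computed ourselves; as drawn, each is a loss of dinitrogen from a 2-substituted tetrazole to a nitrile imine; without exception they start from a 2-methyltetrazole whose position 5 bears a furan-2-yl ring with a group at its own position 5. The level is ωB97M-V/def2-TZVP//B3LYP-D3(BJ)/def2-SVP in the gas phase, the energies are electronic, and a barrier counts from the minimum at the reactant end of the path. From 50.6 kcal/mol to 52.1 kcal/mol run the middle eight tenths of the card's barriers; the median of all is 51.4 kcal/mol. With each member left out in turn, the median of the others misses its barrier by 0.5 kcal/mol on the mean and comes within two kcal/mol for 100% of them. Made without this reaction, the estimate is 51.4 kcal/mol. For this reaction the calculation gives a barrier of 51.0 kcal/mol. This reaction's barrier falls inside the span of eight of ten of the card's barriers. The estimate stands 0.4 kcal/mol too high, which is about as large as the 0.5 kcal/mol that the card errs by on the mean. At the saddle point, C6-N2: between 1.80 Å and 1.81 Å in eight of ten of the card's reactions, 1.81 Å by the card's estimate, 1.80 Å in the calculation; N9-N7: between 2.07 Å and 2.13 Å in eight of ten of the card's reactions, 2.10 Å by the card's estimate, 2.07 Å in the calculation.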